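What are the height of the barrier and the look of the transition state in the step `COc1ccc([C:3]#[N+:1][O-:8])cc1.[CH:4]#[CH:5]>>COc1ccc(-[c:3]2[n:1][o:8][cH:5][cH:4]2)cc1`? The forecaster had the structures, the bonds that change, the level and the medium in view, and no number of the calculation. The step drawn here, read from left to right, is a 1,3-dipolar cycloaddition of a nitrile oxide to an alkyne. Partner A is `COc1ccc([C:3]#[N+:1][O-:8])cc1`, which bears N1, C3 and O8, and partner B is `[CH:4]#[CH:5]`, which bears C4 and C5.

The structures can be read directly. C3 bears a benzene ring, and a methoxy group stands para to C3 on that ring. C3 is triply bonded to N1, and N1 is joined to O8, with a formal positive charge on N1 and a formal negative charge on O8. Partner B has one hydrogen on each of C4 and C5, and its two carbons are alike as drawn. Two bonds form, C3-C4 and O8-C5, and they close a ring of five atoms: C3, N1, O8, C5 and C4. In the product N1 sits between C3 and O8, while C4 and C5 each keep one hydrogen. C3 keeps the aryl ring.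

The forecaster reasoned that the two new bonds would form in one step through a cyclic array of these five atoms. It thought that the para-methoxyphenyl group would make partner A somewhat richer in electrons. The forecaster expected partner B to be an unactivated partner, with no strong donor-acceptor pairing to lower the barrier. Partner B would also have to bend at both carbons from its linear shape, and the forecaster reasoned that this would cost energy. Its figure for the barrier above the complex of the two partners would rest on these points.

For the lengths, the forecaster argued that the two forming bonds should be similar yet unequal. It expected C3-C4 to be slightly shorter than O8-C5. It reasoned that the oxygen end should trail. The forecaster concluded that the bonds would still be long and the partners only modestly distorted at the saddle point. It inferred that a strongly exothermic ring formation should pass through an early transition state.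

Now to the calculation. It locates a saddle point with a single imaginary frequency of 445i cm-1, and along the path the bonds change in one stage. Of the stretching of the two forming bonds in the imaginary mode, C3-C4 makes up 68%, and of the stretching of the two forming bonds in the imaginary mode, O8-C5 makes up 32%.

How long are the new bonds at this point? The optimised structure has C3-C4 at 2.21 Å at the transition state. The forecast of 2.20 Å for C3-C4 turned out 0.01 Å too short, which counts as a hit. The second new bond stands at O8-C5 at 2.33 Å; the forecast of 2.30 Å for O8-C5 turned out 0.03 Å too short, which counts as a hit. For comparison, the finished ring holds C3-C4 at 1.44 Å at the product end of the path and O8-C5 at 1.34 Å.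

How far have the bonds come? Bond orders are Wiberg bond orders in the IAO basis and charges are IAO charges, at B3LYP-D3(BJ)/def2-SVP. The new bonds carry a C3-C4 bond order of 0.27 at the transition state and an O8-C5 bond order of 0.21. Among the bonds already present in the partners, the structure has an N1-O8 bond order of 1.42, a C3-N1 bond order of 2.08 and a C4-C5 bond order of 2.68. C3-C4 has covered 22% of the way to its product bond order, and O8-C5 has covered 17% of the way to its product bond order. The two forming bonds have made 20% of their change in bond order on average. On the position along the path: the blind forecast that the transition state would be early holds: this is an early transition state.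

The frontier orbitals come next. Partner A has the HOMO of partner A at -6.0 eV at B3LYP-D3(BJ)/def2-SVP and the LUMO of partner A at -1.2 eV at B3LYP-D3(BJ)/def2-SVP. Partner B has the HOMO of partner B at -8.0 eV at B3LYP-D3(BJ)/def2-SVP and the LUMO of partner B at 1.0 eV at B3LYP-D3(BJ)/def2-SVP. The gap from the HOMO of partner A to the LUMO of partner B at B3LYP-D3(BJ)/def2-SVP, 7.0 eV, and the gap from the HOMO of partner B to the LUMO of partner A at B3LYP-D3(BJ)/def2-SVP, 6.8 eV, are about the same.

How high is the climb, and what does the whole step release? What follows is electronic energy at ωB97M-V/def2-TZVP on geometries from B3LYP-D3(BJ)/def2-SVP in the gas phase, with each barrier counted from the complex of the two partners, wherever nothing else is named. Across the whole step the calculation arrives at a reaction energy of -80.4 kcal/mol between the minima at the two ends of the path, in electronic energy at ωB97M-V/def2-TZVP//B3LYP-D3(BJ)/def2-SVP in the gas phase.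

A change of medium is a separate question. At B3LYP-D3(BJ)/def2-SVP, in electronic energy, a conductor-like polarizable continuum model of acetonitrile in place of the gas phase raises the barrier, counted from the separated molecules, by 1.7 kcal/mol. At B3LYP-D3(BJ)/def2-SVP, in electronic energy, a conductor-like polarizable continuum model of toluene in place of the gas phase moves the barrier, counted from the separated molecules, by 1.0 kcal/mol: the two values count as about the same.

There remains the height of the barrier across the functionals and basis sets. Keeping the structures of the saddle point and of the minima on both sides as B3LYP-D3(BJ)/def2-SVP gave them, the barrier in electronic energy above the complex of the two partners in the gas phase is 16.2 kcal/mol at B3LYP-D3(BJ)/def2-SVP, 14.4 kcal/mol at B3LYP-D3(BJ)/6-31G(d), 19.0 kcal/mol at M06-2X/6-31G(d), 21.1 kcal/mol at M06-2X/def2-TZVP and 18.7 kcal/mol at ωB97M-V/def2-TZVP. The blind forecast of 14.0 kcal/mol for the barrier in electronic energy above the complex of the two partners at ωB97M-V/def2-TZVP//B3LYP-D3(BJ)/def2-SVP in the gas phase turned out 4.7 kcal/mol too low.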